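Let's put this one on the board: `CC(C)(C)O[C:7]1=[CH:5][C@H:2](C)[O:8]1>>CC(C)(C)O[C:7](/[CH:5]=[CH:2]/C)=[O:8]`. The reactant is a ring of four atoms, one oxygen and three carbons. C7 carries the tert-butoxy group beside the ring oxygen O8, and it is doubly bonded to C5, which holds a single hydrogen. C2 carries a methyl group and a hydrogen, and it closes the ring to O8. Going across the arrow, O8-C2 breaks, O8-C7 rises to a double bond, C5-C2 rises to a double bond, and C7-C5 drops to a single bond. The tert-butoxy group stays on C7, now part of an ester group, and the methyl group stays on C2.

The step drawn here, read from left to right, is a four-electron ring opening of a 2H-oxete.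

What do we mean when we ask how high the barrier of this one saddle point is? Which kind of energy do we quote, and which level? How far apart do the answers lie?

Barriers are counted from the reactant at its lowest located minimum; unless something else is named they are given in electronic energy, in the gas phase, at ωB97M-V/def2-TZVP//B3LYP-D3(BJ)/def2-SVP. Our reference number is then a 20.1 kcal/mol barrier in electronic energy above the reactant at its lowest located minimum at ωB97M-V/def2-TZVP//B3LYP-D3(BJ)/def2-SVP in the gas phase.

Now we walk along the kinds of energy, one term at a time. Put the zero-point motion in, and we stand at an 18.3 kcal/mol barrier in electronic energy with zero-point energy above the reactant at its lowest located minimum at ωB97M-V/def2-TZVP//B3LYP-D3(BJ)/def2-SVP in the gas phase. Next on the board goes an 18.5 kcal/mol barrier in enthalpy above the reactant at its lowest located minimum at ωB97M-V/def2-TZVP//B3LYP-D3(BJ)/def2-SVP in the gas phase.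

What we want after that is the quantity that enters the rate constant in transition state theory, the difference taken between the saddle point, without its motion along the reaction coordinate, and the reactant.

The board now takes a 17.9 kcal/mol barrier in free energy (harmonic, 1 atm) above the reactant at its lowest located minimum at ωB97M-V/def2-TZVP//B3LYP-D3(BJ)/def2-SVP in the gas phase. Handling the low modes differently, we write down an 18.0 kcal/mol barrier in free energy (low modes after Grimme, 1 atm) above the reactant at its lowest located minimum at ωB97M-V/def2-TZVP//B3LYP-D3(BJ)/def2-SVP in the gas phase. For the other standard state we write a 17.9 kcal/mol barrier in free energy (harmonic, 1 M) above the reactant at its lowest located minimum at ωB97M-V/def2-TZVP//B3LYP-D3(BJ)/def2-SVP in the gas phase and then an 18.0 kcal/mol barrier in free energy (low modes after Grimme, 1 M) above the reactant at its lowest located minimum at ωB97M-V/def2-TZVP//B3LYP-D3(BJ)/def2-SVP in the gas phase.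

We run the same walk once more at the level of the geometries. On that walk, going from electronic energy to electronic energy with zero-point energy at B3LYP-D3(BJ)/def2-SVP in the gas phase lowers the barrier, counted from the reactant at its lowest located minimum, by 1.8 kcal/mol. Going from electronic energy to enthalpy at B3LYP-D3(BJ)/def2-SVP in the gas phase lowers the barrier, counted from the reactant at its lowest located minimum, by 1.6 kcal/mol. Then, going from electronic energy to free energy (harmonic, 1 atm) at B3LYP-D3(BJ)/def2-SVP in the gas phase lowers the barrier, counted from the reactant at its lowest located minimum, by 2.2 kcal/mol.

Next we hold the structures fixed and change only the method on the board. On the geometries optimised at B3LYP-D3(BJ)/def2-SVP, the saddle point's and those of the minima on both sides, the barrier in electronic energy above the reactant at its lowest located minimum in the gas phase comes to 17.7 kcal/mol at B3LYP-D3(BJ)/def2-SVP, 24.0 kcal/mol at M06-2X/6-31G(d), 21.7 kcal/mol at ωB97X-D/def2-SVP and 20.1 kcal/mol at ωB97M-V/def2-TZVP. Read as a shift, set against B3LYP-D3(BJ)/def2-SVP, M06-2X/6-31G(d)//B3LYP-D3(BJ)/def2-SVP raises the barrier, counted from the reactant at its lowest located minimum, by 6.3 kcal/mol, both in electronic energy in the gas phase. In the same way, set against B3LYP-D3(BJ)/def2-SVP, ωB97X-D/def2-SVP//B3LYP-D3(BJ)/def2-SVP raises the barrier, counted from the reactant at its lowest located minimum, by 4.1 kcal/mol, both in electronic energy in the gas phase.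

And where does the step lead? The step has a reaction energy in electronic energy between the minima at the two ends of the path at B3LYP-D3(BJ)/def2-SVP in the gas phase that comes to -41.9 kcal/mol. It also has a reaction energy in electronic energy between the minima at the two ends of the path at ωB97M-V/def2-TZVP//B3LYP-D3(BJ)/def2-SVP in the gas phase that comes to -38.8 kcal/mol.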